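Let us start with what you can read straight off the two drawings. The first partner is `CC(C)[C:7]#[N+:9][O-:8]`. Its carbon C7 carries an isopropyl group and is triply bonded to N9, which bears a formal positive charge; N9 in turn is bonded to O8, which bears a formal negative charge. The second partner is `CO/[CH:6]=[CH:2]/C`. It has a carbon-carbon double bond whose two ends differ. C6 carries a methoxy group and a hydrogen, C2 carries a methyl group and a hydrogen, and the two substituents are drawn trans across the double bond.

Now look at the product, `CO[C@@H:6]1[O:8][N:9]=[C:7](C(C)C)[C@H:2]1C`. What has been made? A ring of five atoms, built from C7, N9 and O8 of one partner and C6 and C2 of the other. Two bonds form: C7-C2 is a new bond between the two carbons, and O8-C6 is a new bond from the oxygen to the carbon that holds the methoxy group. Inside the partners, C7-N9 drops to a double bond and C2-C6 drops to a single bond. In the ring as drawn, the methoxy carbon has two oxygen neighbours, and the methyl carbon stands next to the carbon with the isopropyl group.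

That leaves you with three questions. Where along the path does the transition state lie? How high is it? And do the two new bonds change together or one after the other?

You need conventions in place to follow any of this. For the energies, the level is B3LYP-D3(BJ)/def2-SVP in the gas phase and the energies are given in electronic energy, unless something else is named; a barrier is counted from the complex of the two partners. For the bonding, the bond orders are of Wiberg's kind, in the IAO basis and the charges are IAO charges.

Walk from the reactant end and stop at the top of the profile, where the reacting atoms form a ring of five atoms. What is there to look at? The two gaps that have to close, one between carbons and one between oxygen and carbon. In the calculation, at 26% of the stretch of the path in which the bonds change the electronic energy at B3LYP-D3(BJ)/def2-SVP in the gas phase is 15.1 kcal/mol above the complex of the two partners, with C7-C2 at 2.20 Å (bond order 0.29), O8-C6 at 2.50 Å (0.16). How high is the saddle point, then? The optimised structure has a barrier in electronic energy above the complex of the two partners at B3LYP-D3(BJ)/def2-SVP in the gas phase that comes to 15.1 kcal/mol. Taking the same geometry to the second method yields a barrier in electronic energy above the complex of the two partners at ωB97M-V/def2-TZVP//B3LYP-D3(BJ)/def2-SVP in the gas phase that comes to 17.8 kcal/mol.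

Next, move on to the product end of the stretch and look at the same two contacts again, along with the energy. There at 98% of the stretch of the path in which the bonds change the electronic energy at B3LYP-D3(BJ)/def2-SVP in the gas phase is 33.3 kcal/mol below the complex of the two partners, with C7-C2 at 1.53 Å (bond order 0.97), O8-C6 at 1.58 Å (0.82).

One question is still open, the sequence of the two new bonds. What does the computed path say? Along the path C7-C2 changes before O8-C6.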